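I start with the groups at the two ends of the chain in `C/[CH:6]=[CH:9]/[CH:1]=[CH:10]\[CH:7]=[CH:4]/[CH3:11]>>C[CH2:6]/[CH:9]=[CH:1]\[CH:10]=[CH:7]/[CH:4]=[CH2:11]`. C11 is a methyl group on C4, and it carries H11. C6 carries the other methyl group and is double-bonded to C9. The chain between these ends runs through C4, C7, C10, C1 and C9. The drawn double bonds are C4-C7, C10-C1 and C9-C6. H11 has to move from one end to the other: H11-C11 breaks and H11-C6 forms. C4-C7, C10-C1 and C9-C6 each drop to a single bond. C11-C4, C7-C10 and C1-C9 each rise to a double bond. The C6 end becomes an ethyl group.

As drawn, from left to right, this step is a [1,7]-sigmatropic hydrogen shift.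

Now, what should this cost? The forecaster pictured the chain coiling so that C6 and C11 would lie over one another. The forecaster expected the barrier to come from that coiling and from partly breaking a strong carbon-hydrogen bond. The forecaster reasoned that losing alkyl substitution on an alkene and gaining a second cis junction would both cost energy, so the step should be uphill, but was mistaken about that gain: the reactant already has as many cis double bonds as the product.

I need a scale before I commit to any height. The setting, unless another is named: electronic energy, ωB97M-V/def2-TZVP//B3LYP-D3(BJ)/def2-SVP, the gas phase, with a barrier measured from the reactant at its lowest located minimum. The climb to the saddle point comes out as a 30.2 kcal/mol barrier at ωB97M-V/def2-TZVP//B3LYP-D3(BJ)/def2-SVP in the gas phase, in electronic energy, above the reactant at its lowest located minimum. The blind forecast of 28.0 kcal/mol for the barrier in electronic energy above the reactant at its lowest located minimum at ωB97M-V/def2-TZVP//B3LYP-D3(BJ)/def2-SVP in the gas phase turned out 2.2 kcal/mol too low.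

I go through the kinds of energy now, one at a time. Zero-point energy comes next, with a 28.0 kcal/mol barrier at ωB97M-V/def2-TZVP//B3LYP-D3(BJ)/def2-SVP in the gas phase, in electronic energy with zero-point energy, above the reactant at its lowest located minimum. Enthalpy brings a 26.9 kcal/mol barrier at ωB97M-V/def2-TZVP//B3LYP-D3(BJ)/def2-SVP in the gas phase, in enthalpy, above the reactant at its lowest located minimum. Free energy brings a 29.9 kcal/mol barrier at ωB97M-V/def2-TZVP//B3LYP-D3(BJ)/def2-SVP in the gas phase, in free energy (harmonic, 1 atm), above the reactant at its lowest located minimum.

Then the soft vibrations. Grimme's treatment gives each vibration an entropy between that of a harmonic oscillator and that of a free rotor, the softer the vibration the closer to the rotor, and it leaves zero-point energy and enthalpy harmonic. Treated this way, the step has a 29.4 kcal/mol barrier at ωB97M-V/def2-TZVP//B3LYP-D3(BJ)/def2-SVP in the gas phase, in free energy (low modes after Grimme, 1 atm), above the reactant at its lowest located minimum.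

Next I keep the structures and change the method. One set of structures, the saddle point and the minima on both sides as optimised at B3LYP-D3(BJ)/def2-SVP, gives a barrier in electronic energy above the reactant at its lowest located minimum in the gas phase of 24.5 kcal/mol at B3LYP-D3(BJ)/def2-SVP, 29.0 kcal/mol at B3LYP/6-31G(d), 27.9 kcal/mol at M06-2X/6-311+G(d,p), 28.2 kcal/mol at M06-2X/6-31G(d) and 30.2 kcal/mol at ωB97M-V/def2-TZVP.

Last comes the surrounding medium. At B3LYP-D3(BJ)/def2-SVP, in electronic energy, a conductor-like polarizable continuum model of acetonitrile in place of the gas phase moves the barrier, counted from the reactant at its lowest located minimum, by 0.8 kcal/mol: the two values count as about the same.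

Where does the step lead? The path ends with a reaction energy of 3.2 kcal/mol at ωB97M-V/def2-TZVP//B3LYP-D3(BJ)/def2-SVP in the gas phase, in electronic energy, between the minima at the two ends of the path. The blind forecast of 5.0 kcal/mol for the reaction energy in electronic energy between the reactant and the product, each at its lowest located minimum at ωB97M-V/def2-TZVP//B3LYP-D3(BJ)/def2-SVP in the gas phase turned out 1.8 kcal/mol too high, which counts as a hit.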